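Which bonds change between which atoms in the step `FC(F)(F)c1ccc([C:2]#[CH:6])cc1.Cl[B:5](Cl)[Cl:3]>>FC(F)(F)c1ccc(/[C:2](=[CH:6]/[Cl:3])[B:5](Cl)Cl)cc1`, and what barrier does the step have? The reacting carbons are the two ends of the triple bond of the alkyne: C2 bears a benzene ring, which carries a trifluoromethyl group para to C2, and C6 bears one hydrogen. The other reactant is boron trichloride, whose B5 is bonded to three chlorine atoms, Cl3 among them. As drawn, from left to right, this step is a haloboration of an alkyne, boron and the halogen adding to one side over four centres. The four centres are C2, C6, B5 and Cl3. Two bonds form: C2-B5 joins boron to the ring-bearing carbon, and C6-Cl3 joins the chlorine to the carbon that bears hydrogen. One bond breaks: B5-Cl3 is lost, and Cl3 passes from B5 to C6. C2-C6, a triple bond in the alkyne, is a double bond in the product. In that product C2 is bonded to the benzene ring, to C6 and to B5, the centre of a dichloroboryl group, and C6 is bonded to C2, Cl3 and its hydrogen. Across the double bond, as drawn, B5 and Cl3 stand cis to each other, and the benzene ring stands trans to Cl3. Every species is drawn as a neutral molecule. Every structure stays as optimised in the gas phase; a solvent model changes the energy alone; the barriers told here are electronic energies, all at B3LYP-D3(BJ)/def2-SVP; the zero of every barrier is the separated molecules. This step has a barrier of 16.7 kcal/mol in the gas phase and one of 13.1 kcal/mol in a conductor-like polarizable continuum model of acetonitrile; that makes a shift of -3.6 kcal/mol. Looking at all 56 counted steps of this class, the shift of the barrier has -3.3 kcal/mol as its median and -5.6 kcal/mol to -1.0 kcal/mol as the span of eight in ten; this step is one of the counted; it lies within that span. When a further step of the class is taken up, take 3.3 kcal/mol off the value in the gas phase, and the result estimates that step's barrier in the conductor-like model of acetonitrile, in most cases within 2.3 kcal/mol (so far does the span reach from its median); such a margin leaves the continuum model's own error aside; at 2.3 kcal/mol the margin is over half of the median's 3.3 kcal/mol: the rule says which way the barrier shifts rather than how far. For the step at hand, 16.7 kcal/mol less 3.3 kcal/mol gives 13.4 kcal/mol, and the calculation in the conductor-like model of acetonitrile has 13.1 kcal/mol, a distance of 0.3 kcal/mol, inside the margin; without the 3.3 kcal/mol of the rule the gap is 3.6 kcal/mol.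

How often such an estimate holds was counted on some computed cases of the class; for further cases it may hold less often.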